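What is the barrier of this step at two levels of theory, and what do I allow for on the next step of its class?

Begin with the groups that sit on the reacting atoms, as drawn in this step: `[H]/N=[C:4](/C)[C:9](=C)[C:6](O)=[O:2]>>[H]/N=[C:4](/C)[O:2][C:6](O)=[C:9]=C`. What is called its class here: steps of two public data sets, computed anew, whose bonds form, break and change in order between the same elements and in the same pattern as this one's.

Let us take the reactant atom by atom. C9 stands at the centre: it carries a methylene end through a double bond, and it has single bonds to two neighbours, C4 and C6. C4 is an imine carbon: it bears a methyl group and a double bond to a nitrogen that carries one hydrogen. C6 is the carbon of a carboxylic acid group: it bears a hydroxyl group and a double bond to O2. Read as a whole, the reactant is acrylic acid with the imine unit on the carbon next to the acid group. It holds no ring and no formal charge.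

Four atoms take part in the change: C4, C9, C6 and O2. In the reactant, C4 and O2 stand three bonds apart, along the path through C9 and C6. The methyl group, the imine nitrogen, the hydroxyl group and the methylene end each keep their place on their carbon as drawn.

The imine unit now passes from carbon to oxygen. The new bond C4-O2 forms, and C9-C4 breaks. C6-C9 rises to a double bond, and C6-O2 drops to a single bond. At the saddle point, C4, O2, C6 and C9 form a ring of four atoms.

New in the product is the oxygen bridge: O2 joins C4 to C6, and C9 bears two double bonds, one to C6 and one to the methylene end, as the centre of an allene unit.

Both barriers are electronic energies in the gas phase, counted from the minimum at the reactant end of the path, on geometries from B3LYP-D3(BJ)/def2-SVP. The barrier of this step: 75.9 kcal/mol at B3LYP/def2-SVP; 76.5 kcal/mol at B3LYP-D3(BJ)/def2-SVP; the move, +0.6 kcal/mol. Its class, 241 steps computed alike, has a median of +0.3 kcal/mol for that change, with eight of ten from -0.4 kcal/mol to +0.7 kcal/mol: this step lies inside that span. A small median move, +0.3 kcal/mol: what counts on a next step of this class computed alike is the allowance, 0.7 kcal/mol around the barrier at B3LYP/def2-SVP with the median added: it held in eight of ten or more of these steps. For this step too the sum came within the allowance: 76.2 kcal/mol, 0.3 kcal/mol from its barrier at B3LYP-D3(BJ)/def2-SVP; taken as it is, the barrier at B3LYP/def2-SVP misses that at B3LYP-D3(BJ)/def2-SVP by 0.6 kcal/mol; this step is itself among the 241 steps counted.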